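`C1C(C1)[CH2:6][N:3]([C:7](=[O:2])[C:1](F)(F)F)[c:4]1c2c(cccc2)[nH][c:5]1-c1ccccc1`

We start at C7-N3, the bond joining the carbonyl carbon to the amide nitrogen, and this is the bond that turns. We draw the whole molecule on the board: `C1C(C1)[CH2:6][N:3]([C:7](=[O:2])[C:1](F)(F)F)[c:4]1c2c(cccc2)[nH][c:5]1-c1ccccc1`. No bond forms or breaks: this is a rotation around the bond from carbon to nitrogen of an N-aryl amide. On the carbon end of the bond sit O2 and the trifluoromethyl group, whose carbon is C1. On the nitrogen end sit two groups. One is the cyclopropylmethyl arm, attached through its methylene carbon C6. The other is the indole, attached through its ring carbon C4, and the neighbouring ring carbon C5 carries a phenyl ring. The source of both energies and geometries is OrbMol v2, which is a neural network potential.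

The drawing leaves several things open. Which group faces O2 at each end of the turn? Do the two groups pass O2 together at the top of the path, or does one travel around the far side? How far does C7-N3 stretch, and does N3 stay flat or fold into a pyramid? Does the indole swing about N3-C4 on its own? And what does the whole turn cost?

We take the two ends first. In the first minimum C6 stands on the side of O2, and in the second minimum C4 does. The torsion O2-C7-N3-C6 runs from about -10° in the first minimum to 69° at the transition state and to about 180° in the second minimum. In the first minimum the torsion angle O2-C7-N3-C4 is about 175°, at the transition state -63°, in the second minimum about 0°. Now we draw the top of the path. At the saddle point both groups on N3 lean toward O2, one on each face of the carbonyl plane. Then we read the bonds around the carbonyl carbon. At the transition state C7-N3 is 1.42 Å; it is 1.35 Å in the first minimum and 1.36 Å in the second minimum. C7-O2 reads 1.19 Å at the saddle, against 1.21 Å in the first minimum and 1.21 Å in the second minimum. At the saddle point C7-C1 stands at 1.55 Å; it is 1.56 Å in the first minimum and 1.55 Å in the second minimum. Next we look at N3 itself. The angle sum at N3 moves from 360° through about 340° in the transition structure to 360°. Only one of the two ways over the top was computed. Last come the outer groups. The twist about N3-C4 (zero when flat) reads about 75° at the saddle, against about 75° in the first minimum and about 60° in the second minimum. The group joined through N3-C6 turns as well. The potential stands in for ωB97M-V/def2-TZVPD.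

Now we write the energies beside the three drawings. Barriers count from the first minimum, in gas-phase electronic energy, except where stated. The whole turn costs a barrier of 17.3 kcal/mol in electronic energy. The path was followed from a single initial conformer. We also note a return barrier of 15.3 kcal/mol in electronic energy. Beside these we write a barrier of 16.7 kcal/mol in free energy at 298 K, Grimme's treatment of low modes. The step ends 2.0 kcal/mol above its start in electronic energy. In free energy at 298 K, the end minus the start is 2.1 kcal/mol.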